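In `C[N+:2](=[CH2:3])[N-:1]C(=O)C(F)(F)F.C/[CH:4]=[CH:7]\CC#N>>C[N:2]1[CH2:3][C@@H:4](C)[C@@H:7](CC#N)[N:1]1C(=O)C(F)(F)F`, a trifluoroacetyl group sits on N1, a methyl group on N2, two hydrogens on C3, a methyl group on C4 and a cyanomethyl group on C7. As drawn, from left to right, this step is a 1,3-dipolar cycloaddition of an azomethine imine to an alkene. The azomethine imine `[CH2:3]=[N+:2](C)[N-:1]C(=O)C(F)(F)F` is a chain of three atoms, N1, N2 and C3, with a formal negative charge on N1, a formal positive charge on N2 and a double bond between N2 and C3. The carbonyl carbon of the trifluoroacetyl group is bonded directly to N1, and the three fluorines stand on the carbon next to that carbonyl. The alkene `C/[CH:4]=[CH:7]\CC#N` has its double bond between C4 and C7, with one hydrogen on each of these carbons and the methyl and cyanomethyl groups cis as drawn. A single methylene unit separates its cyano group from C7. Two bonds form: C3-C4 joins the methylene end of the azomethine imine to the alkene carbon with the methyl group, and N1-C7 joins the acylated nitrogen to the alkene carbon with the cyanomethyl group. C3-N2 drops to a single bond, and C4-C7 drops to a single bond. New in `C[C@@H:4]1[CH2:3][N:2](C)[N:1](C(=O)C(F)(F)F)[C@@H:7]1CC#N` is a five-membered ring of N1, N2, C3, C4 and C7, in which both nitrogens are formally neutral and C4 and C7 are stereocentres. On geometries from B3LYP-D3(BJ)/def2-SVP throughout: electronic energies in the gas phase, with barriers from the separated molecules. This step's numbers are for its endo transition state, which lies above the exo one. +6.8 kcal/mol: by so much this step's barrier moves from B3LYP-D3(BJ)/def2-SVP, 4.3 kcal/mol, to B3LYP-D3(BJ)/def2-TZVP, 11.1 kcal/mol. The median move among 339 steps of its class computed alike is +4.9 kcal/mol; eight of ten are found in the span from +3.8 kcal/mol to +6.1 kcal/mol: this step lies over the upper end of that span. For a next step computed alike, put the B3LYP-D3(BJ)/def2-TZVP barrier at the B3LYP-D3(BJ)/def2-SVP barrier plus the class's median, allowance 1.2 kcal/mol: in the class itself that held for eight of ten or more of the steps. The bare distance between this step's two barriers is 6.8 kcal/mol; once the median is added the distance is 1.9 kcal/mol (the sum: 9.2 kcal/mol): outside the allowance. This step is one of the 339 steps counted.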